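`C[C:8](C)=[CH:1][CH2:3][S@:7](C)=[N:2]C(=O)C1CC1`

Two methyl groups sit on C8, and C8 is double-bonded to C1. C1 carries the methylene carbon C3, which is bonded to the sulfur S7. S7 bears a methyl group and is drawn with a double bond to N2, and N2 carries the cyclopropanecarbonyl group. The atoms N2, S7, C3, C1 and C8 form a chain whose two ends, N2 and C8, must meet.

The reaction as drawn is `C[C:8](C)=[CH:1][CH2:3][S@:7](C)=[N:2]C(=O)C1CC1>>C[C:8](C)([CH:1]=[CH2:3])[N:2](C(=O)C1CC1)[S:7]C`.

The step drawn here, read from left to right, is a [2,3] rearrangement of an allyl sulfilimine to an N-allyl sulfenamide.

C8-N2 forms and C3-S7 breaks. C1-C3 rises to a double bond, and C8-C1 and N2-S7 each drop to a single bond. In the product, N2 bears the acyl group and the sulfur S7 with its methyl group, and C8 keeps its two methyl groups. The carbonyl group and the methyl group on S7 stand outside the bonds that change.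

From the structures one would expect a single stage, with no intermediate along the way. The forecaster reasoned that a weak carbon-sulfur bond would be traded for a robust carbon-nitrogen bond, so the step should give off energy and its transition state should lie early. The forecaster expected the two methyl groups on C8 to make C3-S7 cleavage run ahead of C8-N2 formation. The forecaster reasoned that the acyl group on N2 would draw on the nitrogen lone pair and raise the barrier.

Now for the path itself. The setting, unless another is named: electronic energy, B3LYP-D3(BJ)/def2-SVP, the gas phase, with a barrier measured from the minimum at the reactant end of the path. Bond orders are Wiberg bond orders in the IAO basis.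

Where does the transition state lie? The transition state comes at 47% of the stretch of the path in which the bonds change. On C8-N2 and C3-S7, the point at 47% of the stretch of the path in which the bonds change has an electronic energy at B3LYP-D3(BJ)/def2-SVP in the gas phase of 5.8 kcal/mol above the minimum at the reactant end of the path, with 2.48 Å for C8-N2 (bond order 0.18), 2.39 Å for C3-S7 (0.40).

How far have the bonds come at that saddle point? The blind forecast that the transition state would be early holds: judged by how far the bond changes have come at the transition state, 34% on average (under 40% early, over 60% late), the transition state is early; the per cent of the stretch says where it lies on the way, which is another measure. C3-S7 is further along than C8-N2 at the transition state.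

How high is the climb? The calculation gives a 16.0 kcal/mol barrier in electronic energy above the minimum at the reactant end of the path at ωB97M-V/def2-TZVP//B3LYP-D3(BJ)/def2-SVP in the gas phase. Beside it stands a 5.8 kcal/mol barrier in electronic energy above the minimum at the reactant end of the path at B3LYP-D3(BJ)/def2-SVP in the gas phase. The blind forecast of 20.0 kcal/mol for the barrier in electronic energy above the minimum at the reactant end of the path at B3LYP-D3(BJ)/def2-SVP in the gas phase came out 14.2 kcal/mol too high.

Do the two bonds change together or one after the other? The blind forecast that C3-S7 would change before C8-N2 along the path holds: along the path C3-S7 changes before C8-N2. C3-S7 is half changed at 46% of the stretch of the path in which the bonds change, and C8-N2 is half changed at 73% of that stretch.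

And the shape of the whole path? The blind forecast that the path would run in one stage does not hold: the path runs in two stages through a single transition state, with no minimum between them.

For C8-N2 and C3-S7 once more, the point at 99% of the stretch of the path in which the bonds change has an electronic energy at B3LYP-D3(BJ)/def2-SVP in the gas phase of 11.8 kcal/mol below the minimum at the reactant end of the path, with 1.63 Å for C8-N2 (bond order 0.84), 2.87 Å for C3-S7 (0.03).

The point at 99% of that stretch is not the path's end: its energy stands 14.2 kcal/mol above the minimum at the product end of the path. The step has a reaction energy that comes to -26.0 kcal/mol in electronic energy between the minima at the two ends of the path at B3LYP-D3(BJ)/def2-SVP in the gas phase. A basis as small as def2-SVP describes oxidised sulfur poorly. B3LYP-D3(BJ)/def2-SVP puts this step's reaction energy too low: on the same geometries ωB97M-V/def2-TZVP gives -20.2 kcal/mol.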